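I read the drawing. In `C=[C:7](/[CH:9]=[N:6]/C)[C:4](N)=O` C7 carries a methylene end and the amide carbon C4. C7 is joined to C9, and C9 is double-bonded to N6. N6 bears a methyl group. The second reactant, `C=[C:7]([C:4](N)=O)/[C:9](N)=[N:6]/C`, has the same skeleton. One thing differs: the group on C9. The hydrogen member has a hydrogen there, the amino member an amino group.

Now the reaction itself: `C=[C:7]([C:4](N)=O)/[CH:9]=[N:6]/C>>C=[C:7]=[CH:9][N:6](C)[C:4](N)=O`. I commit to the bookkeeping. C4-N6 forms. C4-C7 breaks. C7-C9 rises to a double bond. C9-N6 drops to a single bond. So the amide group moves from C7 to N6, and the reacting atoms C4, C7, C9 and N6 form a ring of four atoms at the transition state. The amino member runs the same way: `C=[C:7]([C:4](N)=O)/[C:9](N)=[N:6]/C>>C=[C:7]=[C:9](N)[N:6](C)[C:4](N)=O`.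

Where does the change sit? C9 neither forms nor breaks a bond. Its two bonds change order. The varied group stands on that atom, right beside N6 and C7.

What would the amino group do? The forecaster pictured N6 reaching for C4 with its lone pair. It reasoned that positive charge would build on N6 at the transition state. The forecaster reasoned that the lone pair of the amino group would spread that charge over two nitrogens. The forecaster argued that the reactant would enjoy the same conjugation. It judged that the gain at the transition state should outweigh this. The hydrogen member would have to bear the whole charge on a simple imine nitrogen. The forecaster expected the amino member to have the lower barrier and guessed a size for the gap.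

Unless something else is named, an energy here is an electronic energy at ωB97M-V/def2-TZVP on geometries from B3LYP-D3(BJ)/def2-SVP in the gas phase, and a barrier is counted from the minimum at the reactant end of the path. As to the order of the two members, the blind forecast that the amino member would have the lower barrier holds: the barrier in electronic energy above the minimum at the reactant end of the path at ωB97M-V/def2-TZVP//B3LYP-D3(BJ)/def2-SVP in the gas phase for the hydrogen member, 68.2 kcal/mol, is higher than that for the amino member, 59.0 kcal/mol. The blind forecast of 4.0 kcal/mol for the gap by which the amino member would lie below the other, both barriers taken in electronic energy above the minimum at the reactant end of the path at ωB97M-V/def2-TZVP//B3LYP-D3(BJ)/def2-SVP in the gas phase, came out 5.2 kcal/mol too small. In the calculation, with the amino group on C9 in place of the hydrogen, the barrier in electronic energy above the minimum at the reactant end of the path at ωB97M-V/def2-TZVP//B3LYP-D3(BJ)/def2-SVP in the gas phase of the amino member lies 9.2 kcal/mol below that of the hydrogen member.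

Now the two transition states. The amino group stands beside N6. The bonds to ask about are C4-N6, then C4-C7, then how evenly they change. By bond order is meant the Wiberg bond order in the IAO basis, at B3LYP-D3(BJ)/def2-SVP. The two members are about the same in the C4-N6 distance, the C4-C7 distance, the mean share of their change in bond order that the two forming and breaking bonds have made and the synchronicity, all at the transition state. Along the path, the transition state is late in both members.

Next, where the step ends. One path arrives at `C=C=CN(C)C(N)=O`, the other at `C=C=C(N)N(C)C(N)=O`. The reaction energy in electronic energy between the minima at the two ends of the path at ωB97M-V/def2-TZVP//B3LYP-D3(BJ)/def2-SVP in the gas phase for the amino member, 23.4 kcal/mol, is higher than that for the hydrogen member, 17.4 kcal/mol.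

One more check, on the method of the geometries alone. The calculation also shows a 68.2 kcal/mol barrier in electronic energy above the minimum at the reactant end of the path at B3LYP-D3(BJ)/def2-SVP in the gas phase for the hydrogen member. Beside that stands a 59.1 kcal/mol barrier in electronic energy above the minimum at the reactant end of the path at B3LYP-D3(BJ)/def2-SVP in the gas phase for the amino member.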